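`C/[N+:5]([CH2-:1])=[CH:8]/[C:2](C)=O.C/[CH:7]=[CH:9]\CC#N`

Both reactions start from the same alkene, `C/[CH:7]=[CH:9]\CC#N`, with a methyl group on C7 and a cyanomethyl group on C9. Both also use the same kind of three-atom unit: a methylene end C1 with a formal minus charge, then N5 with a formal plus charge and a methyl group, then C8. In both, C1-C7 and C8-C9 form, C9-C7 and N5-C8 drop to single bonds, and a ring of five atoms closes.

The acetyl member is drawn as `C/[N+:5]([CH2-:1])=[CH:8]/[C:2](C)=O.C/[CH:7]=[CH:9]\CC#N>>C[N:5]1[CH2:1][C@@H:7](C)[C@@H:9](CC#N)[C@H:8]1[C:2](C)=O`, and the vinyl member as `C=C/[CH:8]=[N+:5](/C)[CH2-:1].C/[CH:7]=[CH:9]\CC#N>>C=C[C@H:8]1[N:5](C)[CH2:1][C@@H:7](C)[C@H:9]1CC#N`. The one change is the group on C8, acetyl in the first drawing and vinyl in the second. C8 gains a bond, so the change sits directly on a reacting atom.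

That leaves three questions for a chemist at the drawing. How high is the barrier with each group? How far has each new bond come at the transition state? Where does the charge sit on the reacting carbons?

Start with the energies: here the level is ωB97M-V/def2-TZVP//B3LYP-D3(BJ)/def2-SVP in the gas phase, energies are told in electronic energy and a barrier is measured from the separated molecules, save where something else is named. In the calculation, from the acetyl member to the vinyl member the barrier in electronic energy above the separated molecules at ωB97M-V/def2-TZVP//B3LYP-D3(BJ)/def2-SVP in the gas phase goes down by 3.3 kcal/mol, from 3.3 kcal/mol to 0.0 kcal/mol. With the energies taken from the geometry method itself, the barrier in electronic energy above the separated molecules at B3LYP-D3(BJ)/def2-SVP in the gas phase for the acetyl member, -1.9 kcal/mol, is higher than that for the vinyl member, -3.1 kcal/mol.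

Now the two transition states. For what follows, the charges are IAO charges and the bond orders are of Wiberg's kind, in the IAO basis, at B3LYP-D3(BJ)/def2-SVP. As for their place on the path, the transition state is early in both members.

The group stands on C8. The bond to ask about next is C8-C9, and with it the alkene carbon C7. Here the optimised structures give a plain answer: the two members are about the same in the share of its change in bond order that C8-C9 has made and the charge on C7, all at the transition state.

Then comes the other new bond, at the opposite end of the three-atom unit. For this bond, the share of its change in bond order that C1-C7 has made at the transition state of the acetyl member, 44%, is larger than that at the transition state of the vinyl member, 30%. Inside the acetyl member, C1-C7 is further along than C8-C9 at the transition state of the acetyl member.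

What about the charges? On the atom that carries the group, the charge on C8 at the transition state of the acetyl member, -0.19 e, is more negative than that at the transition state of the vinyl member, -0.13 e. Across the new bond from it, the charge on C9 at the transition state of the acetyl member, -0.15 e, is more positive than that at the transition state of the vinyl member, -0.18 e. At the methylene end, the charge on C1 at the transition state of the vinyl member, -0.25 e, is more negative than that at the transition state of the acetyl member, -0.18 e.

Where does the step end? Once the ring is closed, the reaction energy in electronic energy between the separate, relaxed molecules of the two sides at ωB97M-V/def2-TZVP//B3LYP-D3(BJ)/def2-SVP in the gas phase for the vinyl member, -68.7 kcal/mol, is lower than that for the acetyl member, -57.0 kcal/mol.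

Does the share of change in C1-C7 go along with the barrier here?

In this pair the lower barrier in electronic energy above the separated molecules at ωB97M-V/def2-TZVP//B3LYP-D3(BJ)/def2-SVP in the gas phase goes with the smaller share of its change in bond order that C1-C7 has made at the transition state.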